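The case is a transfer of two hydrogen atoms between neutral molecules, `C[CH:4]=[O:1].C=C(C)[CH2:7][NH2:8]>>[H]/[N:8]=[CH:7]/C(=C)C.C[CH2:4][OH:1]`. As drawn, the aldehyde `C[CH:4]=[O:1]` carries a methyl group and one hydrogen on its carbonyl carbon C4, which is doubly bonded to O1. The amine `C=C(C)[CH2:7][NH2:8]` has a methylene carbon, C7, that sits between the amino nitrogen N8 and an isopropenyl group. H7 is one of the hydrogens on C7, and H8 is one of those on N8. On the way to the products `[H]/[N:8]=[CH:7]/C(=C)C` and `C[CH2:4][OH:1]`, C4-H7 forms and O1-H8 forms, while H7-C7 breaks and H8-N8 breaks. C7-N8 rises to a double bond, next to the alkene that was already there, and C4-O1 drops to a single bond. At the transition state the reacting atoms close a ring of six atoms.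

What would one expect from these structures alone? The forecaster pictured H7 leaving C7 with its electron pair for the carbonyl carbon, and it pictured H8 passing to O1 as a proton. The forecaster reasoned that the lone pair on nitrogen and the isopropenyl group would help H7 to leave. The forecaster judged the exchange of bonds to be close to thermoneutral, so it expected a transition state midway between the two ends. It argued that a hydride passing between neutral closed-shell partners should separate charge, and that the barrier should reflect this cost. The forecaster thought the hydride shift would be the hard event, and it expected the proton to move once the oxygen had become alkoxide-like. It therefore expected C4-H7 to change before H8-N8, and it expected a path in two stages over a single saddle point.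

Two conventions are needed for the path itself: by bond order is meant the Wiberg bond order in the IAO basis, and barriers are counted from the complex of the two partners; unless something else is named they are given in electronic energy, in the gas phase, at B3LYP-D3(BJ)/def2-SVP. The point to inspect on the reactant side of the summit is the one where H7 stands between its two carbons: at 50% of the stretch of the path in which the bonds change the electronic energy at B3LYP-D3(BJ)/def2-SVP in the gas phase is 29.2 kcal/mol above the complex of the two partners, with C4-H7 at 1.36 Å (bond order 0.46), O1-H8 at 1.47 Å (0.20), H7-C7 at 1.44 Å (0.44), H8-N8 at 1.08 Å (0.70). The summit lies a little beyond this point: the transition state comes at 57% of the stretch of the path in which the bonds change. There the calculation finds a barrier in electronic energy above the complex of the two partners at B3LYP-D3(BJ)/def2-SVP in the gas phase that comes to 30.2 kcal/mol. A single-point treatment on the same geometry yields a barrier in electronic energy above the complex of the two partners at ωB97M-V/def2-TZVP//B3LYP-D3(BJ)/def2-SVP in the gas phase that comes to 38.1 kcal/mol. As to the height, the blind forecast of 36.0 kcal/mol for the barrier in electronic energy above the complex of the two partners at B3LYP-D3(BJ)/def2-SVP in the gas phase lies 5.8 kcal/mol over the calculated value. The blind forecast that the transition state would be central holds: judged by how far the bond changes have come, the transition state is central.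

Past the summit, attention turns to H8 and its distances to N8 and O1: at 77% of the stretch of the path in which the bonds change the electronic energy at B3LYP-D3(BJ)/def2-SVP in the gas phase is 21.1 kcal/mol above the complex of the two partners, with C4-H7 at 1.13 Å (bond order 0.82), O1-H8 at 1.03 Å (0.64), H7-C7 at 1.73 Å (0.12), H8-N8 at 1.44 Å (0.25). For the individual bonds the positions along the path can be stated. C4-H7 reaches half of its change at 51% of the stretch of the path in which the bonds change, and H8-N8 reaches half of its change at 64% of that stretch. On the sequence of these two bonds, the blind forecast that C4-H7 would change before H8-N8 along the path has the numbers leaning in its favour: they put C4-H7 ahead, though not by enough on every measure for a firm call. Regarding the shape of the path as a whole, the forecast that the path would run in two stages does not hold: the path runs in one stage.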